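As drawn, the two reactions share the peracid `C[C:4](=[O:1])[O:2][OH:7]` and differ only in the alkene: `[CH2:5]=[CH2:3]` in the hydrogen member, `[CH2:5]=[CH:3]C(F)(F)F` in the trifluoromethyl member. The varied group sits directly on C3, one of the two carbons that receive O7. In both cases C5-O7 and C3-O7 form, H7-O1 forms, and O7-H7 and O7-O2 break, giving the epoxide and `CC(=O)O`.

The forecaster reasoned that the alkene donates electrons toward the oxygen-oxygen bond of the peracid. It reasoned that the trifluoromethyl group would pull density out of the double bond and would weaken that donation. The forecaster judged the effect to be mostly electronic and expected the hydrogen member to have the lower barrier by a clear margin.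

For the energies, barriers are counted from the separated molecules; unless something else is named they are given in electronic energy, in the gas phase, at ωB97M-V/def2-TZVP//B3LYP-D3(BJ)/def2-SVP. On the order of the two members, the blind forecast that the hydrogen member would have the lower barrier holds: the barrier in electronic energy above the separated molecules at ωB97M-V/def2-TZVP//B3LYP-D3(BJ)/def2-SVP in the gas phase for the hydrogen member, 26.4 kcal/mol, is lower than that for the trifluoromethyl member, 29.4 kcal/mol. In the calculation, the barrier in electronic energy above the separated molecules at ωB97M-V/def2-TZVP//B3LYP-D3(BJ)/def2-SVP in the gas phase of the trifluoromethyl member lies 3.0 kcal/mol above that of the hydrogen member. The blind forecast of 3.5 kcal/mol for the gap by which the hydrogen member would lie below the other, both barriers taken in electronic energy above the separated molecules at ωB97M-V/def2-TZVP//B3LYP-D3(BJ)/def2-SVP in the gas phase, came out 0.5 kcal/mol too large, which counts as a hit.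

The two carbon-oxygen contacts are the natural place to begin at the saddle points. For the unsubstituted alkene, C5-O7 at the transition state of the hydrogen member, 2.02 Å, and C3-O7, 2.04 Å, are about the same. With the substituent in place, C3-O7 at the transition state of the trifluoromethyl member, 2.02 Å, is longer than C5-O7, 1.97 Å. Set side by side, C5-O7 at the transition state of the hydrogen member, 2.02 Å, is longer than that bond at the transition state of the trifluoromethyl member, 1.97 Å.

The proton transfer is the next item. The optimised structures show that H7-O1 at the transition state of the hydrogen member, 1.56 Å, is longer than O7-H7, 1.02 Å, and that H7-O1 at the transition state of the trifluoromethyl member, 1.50 Å, is longer than O7-H7, 1.04 Å. Across the pair, H7-O1 at the transition state of the trifluoromethyl member, 1.50 Å, is shorter than that bond at the transition state of the hydrogen member, 1.56 Å.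

On the progress of the bonds, the bond orders are of Wiberg's kind, in the IAO basis, at B3LYP-D3(BJ)/def2-SVP. For the parent alkene, C5-O7 and C3-O7 are about equally far along at the transition state of the hydrogen member, and O7-O2 is further along than H7-O1 at the transition state of the hydrogen member. For the substituted alkene, C5-O7 and C3-O7 are about equally far along at the transition state of the trifluoromethyl member, and at the transition state of the trifluoromethyl member, H7-O1 is less advanced than O7-O2. As to position on the path, the transition state is early in both members. Beyond these items, the two members are about the same in the C3-O7 distance, the O7-H7 distance, the O7-O2 distance, the mean share of their change in bond order that the several forming and breaking bonds have made and the synchronicity, all at the transition state.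

Where the step ends is the remaining question: the reaction energy in electronic energy between the separate, relaxed molecules of the two sides at ωB97M-V/def2-TZVP//B3LYP-D3(BJ)/def2-SVP in the gas phase for the hydrogen member, -47.8 kcal/mol, and that for the trifluoromethyl member, -47.9 kcal/mol, are about the same. At the level of the geometries themselves, the barrier in electronic energy above the separated molecules at B3LYP-D3(BJ)/def2-SVP in the gas phase for the trifluoromethyl member, 18.2 kcal/mol, is higher than that for the hydrogen member, 16.0 kcal/mol.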